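Let us start with what is drawn on the board. The reactant is `C[C:7]([CH:8]=[O:4])=[CH2:2]`. C7 carries a methyl group, the methylene end C2 and the aldehyde carbon C8, and C8 carries the oxygen O4. So C2, C7, C8 and O4 make a chain of four atoms, with a double bond at each end and a single bond in the middle.

The product is `C[C:7]1=[CH:8][O:4][CH2:2]1`. Here O4 is bonded to C2, so a ring has closed, and the methyl group still sits on C7. One bond forms as drawn: C2-O4 is the new bond. The other three bonds of the chain trade places. C7-C2 drops to a single bond, C7-C8 rises to a double bond, and C8-O4 drops to a single bond. At the saddle point the reacting atoms form a ring of four atoms.

Now we need energies, and before any of them the convention: the level is B3LYP-D3(BJ)/def2-SVP in the gas phase and the energies are given in electronic energy, unless something else is named; a barrier is counted from the minimum at the reactant end of the path. How high is the climb from the open chain to that saddle point? And where does the closed product lie against the open reactant?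

For the climb, the calculation gives a barrier of 55.4 kcal/mol in electronic energy above the minimum at the reactant end of the path at B3LYP-D3(BJ)/def2-SVP in the gas phase. The two ends of the path are separated by a 27.8 kcal/mol reaction energy in electronic energy between the minima at the two ends of the path at B3LYP-D3(BJ)/def2-SVP in the gas phase.

What do the other levels say, as single points on the same optimised geometries? The next level in line returns a barrier of 57.4 kcal/mol in electronic energy above the minimum at the reactant end of the path at M06-2X/def2-TZVP//B3LYP-D3(BJ)/def2-SVP in the gas phase. For the two minima it has a 24.1 kcal/mol reaction energy in electronic energy between the minima at the two ends of the path at M06-2X/def2-TZVP//B3LYP-D3(BJ)/def2-SVP in the gas phase. As for the shift, set against B3LYP-D3(BJ)/def2-SVP, M06-2X/def2-TZVP//B3LYP-D3(BJ)/def2-SVP raises the barrier, counted from the minimum at the reactant end of the path, by 2.0 kcal/mol, both in electronic energy in the gas phase.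

The remaining level yields a barrier of 55.1 kcal/mol in electronic energy above the minimum at the reactant end of the path at ωB97M-V/def2-TZVP//B3LYP-D3(BJ)/def2-SVP in the gas phase. For the ring closure as a whole we get a 24.9 kcal/mol reaction energy in electronic energy between the minima at the two ends of the path at ωB97M-V/def2-TZVP//B3LYP-D3(BJ)/def2-SVP in the gas phase. Set against B3LYP-D3(BJ)/def2-SVP, ωB97M-V/def2-TZVP//B3LYP-D3(BJ)/def2-SVP moves the barrier, counted from the minimum at the reactant end of the path, by 0.3 kcal/mol, which counts as about the same, both in electronic energy in the gas phase.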